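`CC[CH:9]=[N+:1]=[N-:3].C[C:8]#[C:2]c1ccccn1`

Two bonds have to be made, C9-C2 and N3-C8, in `CC[CH:9]=[N+:1]=[N-:3].C[C:8]#[C:2]c1ccccn1>>CC[C@@H:9]1[N:1]=[N:3][C:8](C)=[C:2]1c1ccccn1`. Take nothing on trust and read the labels one at a time. C9 is the diazo carbon; it carries an ethyl group and one hydrogen, and it is bonded to N1, which in turn is bonded to the terminal nitrogen, N3. C2 carries the pyridine ring, C8 carries the methyl group, and the two are joined by a triple bond. Check the pairing too: the labels send C9 to C2 and N3 to C8, and N1 takes no new partner. On the product side C9-N1 drops to a single bond, and C2-C8 is drawn as a double bond. No bond is drawn as breaking outright. C9 keeps its ethyl group and its hydrogen. Walking round the product through the labels gives C9, N1, N3, C8, C2 and back to C9, a ring of five atoms.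

As drawn, from left to right, this step is a 1,3-dipolar cycloaddition of a diazo compound to an alkyne.

Energies and distances lie outside any drawing, so the calculation has to be asked. A sceptic fixes the terms at the outset: unless the sentence names something else, read every energy as electronic energy at B3LYP-D3(BJ)/def2-SVP in the gas phase and every barrier as measured from the complex of the two partners. Likewise, by bond order is meant the Wiberg bond order in the IAO basis.

Take C9 and N3, the two atoms of the diazo part that must find partners. How far do they stand from C2 and C8? 1% of the way along the stretch of the path in which the bonds change, the electronic energy at B3LYP-D3(BJ)/def2-SVP in the gas phase lies 10.9 kcal/mol above the complex of the two partners; C9-C2 measures 2.63 Å (bond order 0.06), N3-C8 measures 2.71 Å (0.05).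

Where does the top of the climb lie? The transition state comes at 32% of the stretch of the path in which the bonds change. And how far have the bond changes come there? Judged by how far the bond changes have come at the transition state, 24% on average (under 40% early, over 60% late), the transition state is early; the per cent of the stretch says where it lies on the way, which is another measure. The path runs in one stage.

How high is that top, counted with two functionals? The calculation gives a barrier that comes to 16.6 kcal/mol in electronic energy above the complex of the two partners at B3LYP-D3(BJ)/def2-SVP in the gas phase. Beside it stands a barrier that comes to 17.2 kcal/mol in electronic energy above the complex of the two partners at ωB97M-V/def2-TZVP//B3LYP-D3(BJ)/def2-SVP in the gas phase.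

Return to the two bonds that the whole step is about, C9-C2 and N3-C8. What do they measure well past the top? 77% of the way along the stretch of the path in which the bonds change, the electronic energy at B3LYP-D3(BJ)/def2-SVP in the gas phase lies 14.7 kcal/mol below the complex of the two partners; C9-C2 measures 1.71 Å (bond order 0.87), N3-C8 measures 1.85 Å (0.77). From the point at 77% of that stretch the energy has 35.9 kcal/mol yet to fall to the minimum at the product end of the path. The step comes with a -50.6 kcal/mol reaction energy in electronic energy between the minima at the two ends of the path at B3LYP-D3(BJ)/def2-SVP in the gas phase.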